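`COc1ccccc1[C:2]1=[CH:1][C@H:4](C)[N:9]=[N:8][CH2:3]1`

Two bonds have to be broken, C4-N9 and C3-N8, and none has to be made between atoms that stand apart: `COc1ccccc1[C:2]1=[CH:1][C@H:4](C)[N:9]=[N:8][CH2:3]1>>COc1ccccc1[C:2](/[CH:1]=[CH:4]\C)=[CH2:3].[N:9]#[N:8]`.

What does the starting material look like? The reactant `COc1ccccc1[C:2]1=[CH:1][C@H:4](C)[N:9]=[N:8][CH2:3]1` is a six-membered ring of four carbons and two nitrogens; going round it, one meets C2, C1, C4, N9, N8 and C3. C1 and C2 share the carbon-carbon double bond of the ring, and N8 and N9 share its nitrogen-nitrogen double bond. C2 bears a phenyl ring with a methoxy group at the ortho position. C1 bears one hydrogen, C3 is a methylene group, and C4 is a stereocentre with a methyl group and a hydrogen.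

What leaves the ring? The two nitrogens leave as dinitrogen, `[N:9]#[N:8]`. C4-N9 breaks, C3-N8 breaks, and N8-N9 rises to a triple bond.

What becomes of the four carbons? They stay linked as a chain, C3, C2, C1, C4. C1-C2 drops to a single bond. C4-C1 rises to a double bond, and C2-C3 rises to a double bond. The product is the open diene `[CH2:3]=[C:2](/[CH:1]=[CH:4]\C)c1ccccc1OC`. C3 is now a terminal methylene on C2, which still carries the aryl group. C4 is now an alkene carbon, drawn with its methyl group cis to C2.

All six bond changes belong to the same step, with one saddle point between the ring and the two products. How high is that saddle point?

No structure was relaxed in a solvent: each number there rests on single points at the gas-phase geometries and is set against the gas phase; energies are electronic, at B3LYP-D3(BJ)/def2-SVP, the barrier counted from the minimum at the reactant end of the path; 0.5 kcal/mol or less counts as about the same. The calculation gives this ring opening a barrier of 13.3 kcal/mol in the gas phase.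

The conductor-like model raises the barrier by 2.0 kcal/mol in acetonitrile and raises it by 1.1 kcal/mol in toluene. SMD raises the barrier by 2.6 kcal/mol in acetonitrile and raises it by 1.5 kcal/mol in toluene. The two continuum models part most for acetonitrile: SMD gives a barrier 0.6 kcal/mol higher than the conductor-like model.

Charges are IAO charges. The labelled atoms are the four ring carbons C1, C2, C3 and C4 and the two ring nitrogens N8 and N9; at them C4-N9 and C3-N8 break, C1-C2 drops to a single bond, C4-C1 and C2-C3 rise to double bonds, and N8-N9 rises to a triple bond. At the transition state the labelled atoms bear about as much charge, signs aside, as at the reactant end of the path. Of every 100 steps computed alike whose labelled atoms bear about as much charge, signs aside, at the transition state, acetonitrile in the conductor-like model lowers the barrier in 46, leaves it about the same in 36 and raises it in 18: this step is one of the 18 with the higher barrier; in SMD acetonitrile raises this step's barrier.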